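Notes to self, structures first. In `CC/[CH:6]=[N+:8](/C)[CH2-:3]` the nitrogen N8 carries a methyl group and the formal plus charge. C6, doubly bonded to N8, carries an ethyl group and one hydrogen. C3, singly bonded to N8, is a methylene end with the formal minus charge. In the alkene `C[C:4](C)=[CH2:1]`, C4 carries two methyl groups and C1 is a methylene end with hydrogens alone on it.

Written as one line, the step is `CC/[CH:6]=[N+:8](/C)[CH2-:3].C[C:4](C)=[CH2:1]>>CC[C@@H:6]1[N:8](C)[CH2:3][C:4](C)(C)[CH2:1]1`.

The step drawn here, read from left to right, is a 1,3-dipolar cycloaddition of an azomethine ylide to an alkene.

Reading the drawing: two new bonds, C6-C1 forms and C3-C4 forms. C6-N8 drops to a single bond, and C1-C4 drops to a single bond. The carbon with the ethyl group ends up on the methylene end of the alkene, and the methylene end C3 on the carbon with the two methyl groups. The drawn product `CC[C@H:6]1[CH2:1][C:4](C)(C)[CH2:3][N:8]1C` holds a five-membered ring with one nitrogen in it. Going round: N8, C3, C4, C1, C6, and back to N8. C6 keeps the ethyl group, N8 its methyl group, C4 both of its methyl groups.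

Now the path, from the reactant end. Here the level is B3LYP-D3(BJ)/def2-SVP in the gas phase, energies are told in electronic energy and a barrier is measured from the complex of the two partners, save where something else is named. By bond order is meant the Wiberg bond order in the IAO basis. Watch the pairs C6 and C1, C3 and C4.

3% into the stretch of the path in which the bonds change, the electronic energy at B3LYP-D3(BJ)/def2-SVP in the gas phase stands at 2.4 kcal/mol above the complex of the two partners; C6-C1 is 2.80 Å long (bond order 0.07), C3-C4 is 2.89 Å long (0.07).

Where on the path does the transition state lie? 36% of the stretch of the path in which the bonds change lies before the transition state.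

How high does it stand? In the calculation the climb comes out as a 5.8 kcal/mol barrier above the complex of the two partners, in electronic energy at B3LYP-D3(BJ)/def2-SVP in the gas phase. Beside it stands an 8.0 kcal/mol barrier above the complex of the two partners, in electronic energy at ωB97M-V/def2-TZVP//B3LYP-D3(BJ)/def2-SVP in the gas phase.

How far have the two forming bonds got at that point? At the transition state the two forming bonds stand, on average, at 25% of their change in bond order; under 40% counts as early and over 60% as late, so it is early; the per cent of the stretch measures something else, the place on the way.

Does C6-C1 stand further on than C3-C4 there, or level with it? At the transition state, C6-C1 and C3-C4 are about equally far along.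

And over the whole stretch, do C6-C1 and C3-C4 change together or one after the other? Along the path C6-C1 and C3-C4 change together, and along the path the bonds change in one stage.

At what place in the stretch does each of the two reach the midpoint of its change? C6-C1 has made half of its change by 54% of the stretch of the path in which the bonds change, and C3-C4 has made half of its change by 54% of that stretch.

Look again at C6 with C1 and C3 with C4.

96% into the stretch of the path in which the bonds change, the electronic energy at B3LYP-D3(BJ)/def2-SVP in the gas phase stands at 40.6 kcal/mol below the complex of the two partners; C6-C1 is 1.75 Å long (bond order 0.92), C3-C4 is 1.74 Å long (0.89). From the point at 96% of that stretch the energy has 16.0 kcal/mol yet to fall to the minimum at the product end of the path. The calculation gives a reaction energy of -56.6 kcal/mol between the minima at the two ends of the path, in electronic energy at B3LYP-D3(BJ)/def2-SVP in the gas phase.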